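Start with what you can read off the drawing: `[CH3:9][OH:4].Fc1cc(F)cc([N:5]=[CH2:8])c1>>[CH2:9]=[O:4].Fc1cc(F)cc([NH:5][CH3:8])c1`. On the left, C9 carries the hydroxyl oxygen O4, H4 sits on O4, and H9 is one of the hydrogens on C9. The other molecule has a methylene end, C8, double-bonded to N5, and N5 carries a benzene ring with a fluorine atom at each meta position. What has to change? The bonds O4-H4 and H9-C9 break, while H4-N5 and H9-C8 form. C9-O4 rises to a double bond and C8-N5 drops to a single bond. The step drawn here, read from left to right, is an uncatalysed transfer of two hydrogens from an alcohol to an imine.

What would you expect from the structures alone? The forecaster reasoned that the hydrogen moving between the two carbons would travel as a hydride-like species. It reasoned that this transfer would need geometric compression and partial charge separation. It thought that this alcohol would be a poor hydride donor. The forecaster expected the fluorine atoms to make C8 more electrophilic and N5 less basic. It judged that these two effects would partly cancel.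

And the energy of the whole step? The forecaster expected formaldehyde to be a weak carbonyl and costly to make. It thought the ring-conjugated double bond of the imine would gain less than usual on reduction. The forecaster concluded that the step would end on the uphill side.

So how high is the climb? Now to the calculation: energies are given in electronic energy at ωB97M-V/def2-TZVP//B3LYP-D3(BJ)/def2-SVP in the gas phase, unless something else is named, and a barrier is counted from the separated molecules. The saddle point carries a 28.8 kcal/mol barrier in electronic energy above the separated molecules at ωB97M-V/def2-TZVP//B3LYP-D3(BJ)/def2-SVP in the gas phase. The blind forecast of 33.0 kcal/mol for the barrier in electronic energy above the separated molecules at ωB97M-V/def2-TZVP//B3LYP-D3(BJ)/def2-SVP in the gas phase lies 4.2 kcal/mol over the calculated value.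

Where does the count start? You can also start from the complex of the two partners. Move the zero there and you get a 35.3 kcal/mol barrier in electronic energy above the complex of the two partners at ωB97M-V/def2-TZVP//B3LYP-D3(BJ)/def2-SVP in the gas phase. How far apart do the two zeros lie? Counted from the complex of the two partners the barrier in electronic energy at B3LYP-D3(BJ)/def2-SVP in the gas phase is 11.8 kcal/mol higher than counted from the separated molecules. One caution: in a basis of this size each partner borrows the other's basis functions once the two are close, which lowers the complex and the transition state by a few kcal/mol against the separated molecules (basis-set superposition).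

Now keep the geometries and ask a new question. What happens when you change only the method? The barrier in electronic energy above the separated molecules in the gas phase, always with the saddle point and the minima on both sides as optimised at B3LYP-D3(BJ)/def2-SVP, comes to 17.0 kcal/mol at B3LYP-D3(BJ)/def2-SVP, 24.7 kcal/mol at B3LYP/6-31G(d), 20.0 kcal/mol at B3LYP-D3(BJ)/6-31G(d), 20.5 kcal/mol at PBE0-D3(BJ)/def2-TZVP and 28.8 kcal/mol at ωB97M-V/def2-TZVP. How big is each shift? First, set against B3LYP-D3(BJ)/def2-SVP, B3LYP/6-31G(d)//B3LYP-D3(BJ)/def2-SVP raises the barrier, counted from the separated molecules, by 7.7 kcal/mol, both in electronic energy in the gas phase. Next, set against B3LYP-D3(BJ)/def2-SVP, B3LYP-D3(BJ)/6-31G(d)//B3LYP-D3(BJ)/def2-SVP raises the barrier, counted from the separated molecules, by 3.0 kcal/mol, both in electronic energy in the gas phase. Then, set against B3LYP-D3(BJ)/def2-SVP, PBE0-D3(BJ)/def2-TZVP//B3LYP-D3(BJ)/def2-SVP raises the barrier, counted from the separated molecules, by 3.5 kcal/mol, both in electronic energy in the gas phase.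

Where does the step lead? The path ends with a -7.5 kcal/mol reaction energy in electronic energy between the minima at the two ends of the path at B3LYP-D3(BJ)/def2-SVP in the gas phase. It also has a -7.3 kcal/mol reaction energy in electronic energy between the minima at the two ends of the path at ωB97M-V/def2-TZVP//B3LYP-D3(BJ)/def2-SVP in the gas phase. The two sides show a -7.8 kcal/mol reaction energy in electronic energy between the separate, relaxed molecules of the two sides at ωB97M-V/def2-TZVP//B3LYP-D3(BJ)/def2-SVP in the gas phase. The blind forecast of 3.0 kcal/mol for the reaction energy in electronic energy between the separate, relaxed molecules of the two sides at ωB97M-V/def2-TZVP//B3LYP-D3(BJ)/def2-SVP in the gas phase lies 10.8 kcal/mol over the calculated value.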